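`C[S@@:6](=[O:8])[S:7][CH:2](C1CC1)C1CC1`

Two cyclopropyl groups and a single hydrogen, H2, sit on C2, and a methyl group sits on S6, which is drawn with a defined configuration. The reaction as drawn is `C[S@@:6](=[O:8])[S:7][CH:2](C1CC1)C1CC1>>C[S:6][OH:8].C1CC1[C:2](C1CC1)=[S:7]`. As drawn, from left to right, this step is a syn elimination of a thiosulfinate over five centres, giving a thiocarbonyl compound and a sulfenic acid. In the reactant `C[S@@:6](=[O:8])[S:7][CH:2](C1CC1)C1CC1`, C2 is bonded to S7, S7 is bonded to S6, and S6 carries O8 through a double bond. O8 bears no hydrogen in the reactant. H2 passes from C2 to O8: the H2-C2 bond breaks and the H2-O8 bond forms. The S7-S6 bond breaks in the same step, and this parts the molecule into two. One product, `[S:7]=[C:2](C1CC1)C1CC1`, holds C2 and S7, and C2-S7 rises to a double bond. C2 has three neighbours there: S7 and one carbon of each cyclopropyl group. The other product, `C[S:6][OH:8]`, holds S6, O8 and H2, and S6-O8 drops to a single bond. S6 has two neighbours there, the methyl carbon and O8, and it is drawn with no configuration. The structures are the gas-phase ones throughout, and a solvent model is laid on them in single-point calculations; the zero of every barrier is the reactant at its lowest located minimum; all barriers rest on electronic energies from B3LYP-D3(BJ)/def2-SVP. This step has a barrier of 15.7 kcal/mol in a conductor-like polarizable continuum model of acetonitrile and one of 15.2 kcal/mol in the SMD (solvation model based on density) continuum model of acetonitrile; the shift with the change of model is -0.5 kcal/mol. With 89 steps of this class counted, the median shift of the barrier is -0.5 kcal/mol; eight of ten lie between -0.7 kcal/mol and -0.3 kcal/mol; this step, itself counted, lies within that span. As for a further step of this class, its barrier in the conductor-like model of acetonitrile less 0.5 kcal/mol stands for the one in the SMD model of acetonitrile; the margin on that is 0.2 kcal/mol, the farthest that the span runs from its median; the margin takes up the spread of the shift: how near a continuum model comes to a real solvent is another matter. Put to this step, the rule gives 15.7 kcal/mol less 0.5 kcal/mol, or 15.2 kcal/mol: to the tenth the barrier computed in the SMD model of acetonitrile; with nothing taken off the gap would be 0.5 kcal/mol. Oxidised sulfur needs a larger basis than def2-SVP. On the same geometries the more reliable ωB97M-V/def2-TZVP puts this step's gas-phase barrier 14.0 kcal/mol higher than B3LYP-D3(BJ)/def2-SVP does.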